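You have the whole step in front of you, `N#Cc1cccc([C@H]2C[C@H:4]3[CH:8]=[CH:7][C@@H:1]2[C:3](=O)[O:6]3)c1>>O=[C:3]=[O:6].N#Cc1cccc([C@H]2C[CH:4]=[CH:8][CH:7]=[CH:1]2)c1`, and the place to start is the groups on and next to the reacting atoms. As drawn, from left to right, this step is a retro-Diels-Alder loss of carbon dioxide from the bicyclic adduct of a 2-pyrone and an alkene. What sits at C1? One hydrogen, the carbonyl carbon C3, the alkene carbon C7, and a ring carbon that holds the cyanophenyl group, with the cyano group meta on the benzene ring. And at C4? One hydrogen, the ring oxygen O6, the alkene carbon C8, and a methylene group. C1 and C4 are the two bridgeheads, and three bridges join them: C7 and C8 with their double bond; C3 and O6, the ester bridge with its carbonyl oxygen; and the methylene group with the carbon that holds the cyanophenyl group. Any two of these bridges close a six-membered ring. Which bonds have to go? C1-C3 breaks and C4-O6 breaks, and those two bonds are the ones that tie the ester bridge to the bridgeheads. C3, O6 and the carbonyl oxygen make up one new molecule, `O=[C:3]=[O:6]`, in which O6-C3 rises to a double bond and C3 bears two doubly bonded oxygens. What is new in the other product, `N#Cc1cccc([C@@H]2[CH:1]=[CH:7][CH:8]=[CH:4]C2)c1`? C1-C7 rises to a double bond, C8-C4 rises to a double bond, and C7-C8 drops to a single bond, which gives a six-membered ring with two conjugated double bonds. C1 and C4 each now bear one hydrogen and two ring neighbours. Counted from the reactant at its lowest located minimum; in this class one molecule passes through the saddle point; all at B3LYP-D3(BJ)/def2-SVP, geometries and harmonic frequencies too, as an ideal gas at 298.15 K and 1 atm. Added here are the changes in zero-point energy and thermal enthalpy and the entropy term, which is minus the temperature times the change in entropy. In electronic energy 31.6 kcal/mol, in free energy 28.3 kcal/mol: this reaction's correction comes to -3.3 kcal/mol. One molecule keeps its translation and nearly all its rotation: the entropy term alone comes to -1.0 kcal/mol. 59 reactions of the class are counted: their median correction is -3.1 kcal/mol, and four of five run from -3.6 kcal/mol to -2.7 kcal/mol; here it lies inside that range. What to try on a further reaction of the class: take off 3.1 kcal/mol, allow a margin of 0.5 kcal/mol; at least four cases in five stayed inside that. For this reaction the median correction gives 28.5 kcal/mol, the computed barrier 28.3 kcal/mol: a gap of 0.2 kcal/mol, inside the margin.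

How often such an estimate holds was counted on some computed cases of the class; for further cases it may hold less often.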